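As drawn, the azide `N#CC[N:4]=[N+:8]=[N-:7]` carries a cyanomethyl group on N4, while N7 is its free terminal nitrogen and N8 lies between the two. The alkene `[CH2:1]=[CH:2]C1CC1` has a cyclopropyl ring on C2 and an unsubstituted methylene end at C1. In the product `N#CC[N:4]1[N:8]=[N:7][CH2:1][C@H:2]1C1CC1` two new bonds appear: N4-C2 forms and N7-C1 forms. The reacting atoms close a ring of five at the transition state, and the cyclopropyl-bearing carbon ends up beside the substituted nitrogen.

The forecaster reasoned that both new bonds would close in one transition state. It thought that the cyanomethyl group would make the azide a weaker nucleophilic partner. The cyclopropyl group was expected to do nothing decisive at C2. An alkyl azide with a plain alkene should be a sluggish pair in the forecaster's view, so the forecaster expected a barrier above those of more reactive alkenes. For the reaction energy, the forecaster argued that two pi bonds would be traded for two sigma bonds, and that the loss of the azide's own stabilisation would offset part of the gain.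

A convention is needed at this point: barriers are counted from the separated molecules; unless something else is named they are given in electronic energy, in the gas phase, at ωB97M-V/def2-TZVP//B3LYP-D3(BJ)/def2-SVP. For this saddle point the calculation gives a barrier of 16.9 kcal/mol in electronic energy above the separated molecules at ωB97M-V/def2-TZVP//B3LYP-D3(BJ)/def2-SVP in the gas phase. On the height of the climb, the blind forecast of 22.0 kcal/mol for the barrier in electronic energy above the separated molecules at ωB97M-V/def2-TZVP//B3LYP-D3(BJ)/def2-SVP in the gas phase was 5.1 kcal/mol too high. Between the two sides the computed balance is a -35.2 kcal/mol reaction energy in electronic energy between the separate, relaxed molecules of the two sides at ωB97M-V/def2-TZVP//B3LYP-D3(BJ)/def2-SVP in the gas phase. The blind forecast of -28.0 kcal/mol for the reaction energy in electronic energy between the separate, relaxed molecules of the two sides at ωB97M-V/def2-TZVP//B3LYP-D3(BJ)/def2-SVP in the gas phase was 7.2 kcal/mol too high.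

The same saddle point can be quoted with other numbers. With the saddle point and the minima on both sides kept as optimised at B3LYP-D3(BJ)/def2-SVP, the barrier in electronic energy above the separated molecules in the gas phase comes to 10.5 kcal/mol at B3LYP-D3(BJ)/def2-SVP, 16.5 kcal/mol at B3LYP/6-31G(d), 19.2 kcal/mol at M06-2X/def2-TZVP, 13.7 kcal/mol at PBE0-D3(BJ)/def2-TZVP and 16.9 kcal/mol at ωB97M-V/def2-TZVP. Against the level of the geometry, in electronic energy in the gas phase, the change from B3LYP-D3(BJ)/def2-SVP to B3LYP/6-31G(d)//B3LYP-D3(BJ)/def2-SVP raises the barrier, counted from the separated molecules, by 6.0 kcal/mol. Likewise, in electronic energy in the gas phase, the change from B3LYP-D3(BJ)/def2-SVP to PBE0-D3(BJ)/def2-TZVP//B3LYP-D3(BJ)/def2-SVP raises the barrier, counted from the separated molecules, by 3.2 kcal/mol. For the remaining functional, in electronic energy in the gas phase, the change from B3LYP-D3(BJ)/def2-SVP to M06-2X/def2-TZVP//B3LYP-D3(BJ)/def2-SVP raises the barrier, counted from the separated molecules, by 8.7 kcal/mol.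

The medium comes at the end. Going from the gas phase to a conductor-like polarizable continuum model of acetonitrile at B3LYP-D3(BJ)/def2-SVP, in electronic energy, raises the barrier, counted from the separated molecules, by 1.7 kcal/mol. With the other treatment of that solvent, going from the gas phase to the SMD (solvation model based on density) continuum model of acetonitrile at B3LYP-D3(BJ)/def2-SVP, in electronic energy, moves the barrier, counted from the separated molecules, by 0.7 kcal/mol, which counts as about the same. Finally, going from the gas phase to the SMD (solvation model based on density) continuum model of toluene at B3LYP-D3(BJ)/def2-SVP, in electronic energy, moves the barrier, counted from the separated molecules, by 0.0 kcal/mol, which counts as about the same.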